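`[CH2:1]=[O+:7][O-:9].C1CC1[CH:6]=[CH2:5]>>C1CC1[C@H:6]1[O:9][O:7][CH2:1][CH2:5]1`

`[CH2:1]=[O+:7][O-:9].Clc1cccc([CH:6]=[CH2:5])c1>>Clc1cccc([C@@H:6]2[O:9][O:7][CH2:1][CH2:5]2)c1`

The two reactions shown share their class: either one, taken from left to right as drawn, is a 1,3-dipolar cycloaddition of a carbonyl oxide to an alkene.

One group is swapped between the two structures: the cyclopropyl member carries a cyclopropyl ring on C6 of the alkene, and the 3-chlorophenyl member carries a 3-chlorophenyl ring on that atom. Left-hand side, both members: two molecules, the carbonyl oxide and the alkene. The carbonyl oxide is a chain of three atoms, with C1 double-bonded to O7 and O7 single-bonded to O9; O7 has a formal plus charge and O9 a formal minus charge. The alkene has its double bond between C5 and C6, and C5 is the methylene end. Right-hand side, both members: one molecule with a five-membered ring. The ring runs C1, O7, O9, C6, C5. Two bonds are new there: C1-C5 and O9-C6. No bond between two atoms is gone outright. C1-O7 drops to a single bond, C5-C6 drops to a single bond, and the formal charges on O7 and O9 are gone. Note for later: the changed group sits directly on C6, an atom whose bonds change, on both sides of both reactions. In the 3-chlorophenyl member the chlorine is further off, on the aromatic ring, meta to the carbon attached to C6.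

The same structures, optimised at B3LYP-D3(BJ)/def2-SVP, are used for both kinds of energy, and the harmonic frequencies come from that level; either member's reaction energy is a difference between the separate, relaxed molecules of the two sides: right-hand side less left-hand side; a difference of 1.0 kcal/mol or less is too close to call; above that, the lower reaction energy is the more negative or less positive one; only the kind of energy changes; level and medium stay B3LYP-D3(BJ)/def2-SVP and the gas phase; in the free energies the temperature is 298.15 K and each molecule is an ideal gas at 1 atm; both reactions join two molecules into one; the entropy lost with the free motion of two molecules enters only the free energy, with a plus sign.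

In electronic energy the reaction energy of the cyclopropyl member is -69.2 kcal/mol and that of the 3-chlorophenyl member -65.9 kcal/mol: a difference of 3.3 kcal/mol, and the cyclopropyl member lies lower.

The reaction energies in free energy are -50.9 kcal/mol (the cyclopropyl member) and -48.7 kcal/mol (the 3-chlorophenyl member); the cyclopropyl member's reaction energy is the lower of the two, by 2.2 kcal/mol.

The difference, the 3-chlorophenyl member's reaction energy less the cyclopropyl member's, is itself a reaction energy: that of a formal exchange, the 3-chlorophenyl member's reaction run forwards and the cyclopropyl member's run backwards.

As the kind of energy changes, the cyclopropyl member's reaction energy shifts by +18.3 kcal/mol, the 3-chlorophenyl member's by +17.2 kcal/mol; the difference between the two changes by 1.1 kcal/mol, from +3.3 kcal/mol to +2.2 kcal/mol.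

From 175 reactions of this class 196 pairs were formed and counted: one reaction energy shifts by 17.9 kcal/mol and a pair's difference by 0.4 kcal/mol (median sizes); in eight pairs out of ten the difference changes by 0.8 kcal/mol at most; for the 136 pairs that can be ranked in electronic energy, the ranking in free energy is the same in 121, reversed in none and too close to call in 15; the pairs counted for the class include this pair.

For a pair of the class that was not counted, the difference in free energy can be put equal to the one in electronic energy, a rule that is off by 0.8 kcal/mol or less eight times out of ten; in 121 of the 136 ranked pairs the lower member stays the same; one reaction energy alone shifts by 17.9 kcal/mol in the median, at least double the 0.4 kcal/mol of a difference; whether the harmonic treatment is right in itself, these counts do not say.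

In this pair the difference changes by 1.1 kcal/mol, outside the rule's 0.8 kcal/mol; the ranking is the same both times: the cyclopropyl member lies lower in electronic energy and in free energy.

How often such an estimate holds was counted on some computed cases of the class; for further cases it may hold less often.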